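`CC(C)/[CH:9]=[S+:5]/[O-:1].CC[C:6]#[CH:7]>>CC[C:6]1=[CH:7][C@@H:9](C(C)C)[S:5][O:1]1`

`CC(C)/[CH:9]=[S+:5]/[O-:1].FC(F)(F)[C:6]#[CH:7]>>CC(C)[C@H:9]1[S:5][O:1][C:6](C(F)(F)F)=[CH:7]1`

Taken from left to right as drawn, the one reaction is a 1,3-dipolar cycloaddition of a sulfine (a thiocarbonyl oxide) to an alkyne and so is the other.

The same sulfine stands on the left of the ethyl member and of the trifluoromethyl member: C9 carries an isopropyl group and one hydrogen and is double-bonded to S5, and S5 carries O1, with a formal plus charge on S5 and a formal minus charge on O1. Its partner on the left-hand side is in each case a terminal alkyne, with a hydrogen on C7 and a triple bond between C7 and C6. On the right-hand side of each member stands one molecule with a ring of five atoms: O1, S5, C9, C7 and C6. Two bonds are new there, the same two in both members. C9-C7 forms between the sulfine carbon and the hydrogen-bearing alkyne carbon, and O1-C6 forms between the sulfine oxygen and the other alkyne carbon. C9-S5 drops to a single bond, C7-C6 drops to a double bond, and the two formal charges are gone. The one group that is changed is the substituent on C6: ethyl in the ethyl member, trifluoromethyl in the trifluoromethyl member. On each side it sits directly on an atom whose bonds change: the alkyne carbon C6 on the left, the ring carbon C6 on the right.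

Neither the kind of energy nor the medium changes: each number is an electronic reaction energy in the gas phase; for both members the reaction energy is taken between the separate, relaxed molecules of the two sides, right-hand side less left-hand side; two reaction energies within 1.0 kcal/mol of each other are too close to call; otherwise the more negative one is named as the lower; structures are not part of the comparison: reactants and products are those optimised at B3LYP-D3(BJ)/def2-SVP for both levels.

For the reaction energy at B3LYP/def2-SVP the calculation returns -59.7 kcal/mol for the ethyl member and -63.1 kcal/mol for the trifluoromethyl member: a difference of 3.4 kcal/mol, and the trifluoromethyl member lies lower.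

The reaction energies at B3LYP-D3(BJ)/def2-SVP are -67.5 kcal/mol (the ethyl member) and -70.5 kcal/mol (the trifluoromethyl member); the difference comes to 3.0 kcal/mol, and the lower value belongs to the trifluoromethyl member.

Run the trifluoromethyl member's reaction forwards and the ethyl member's backwards, on paper: the energy of that exchange is the trifluoromethyl member's reaction energy less the ethyl member's.

Putting B3LYP-D3(BJ)/def2-SVP in place of B3LYP/def2-SVP shifts the ethyl member's reaction energy by -7.8 kcal/mol and the trifluoromethyl member's by -7.4 kcal/mol; the difference reads -3.4 kcal/mol at B3LYP/def2-SVP and -3.0 kcal/mol at B3LYP-D3(BJ)/def2-SVP and so changes by 0.4 kcal/mol.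

For this class the count runs over 566 pairs, which draw on 461 reactions: a pair's difference changes by a median of 0.7 kcal/mol, against 8.4 kcal/mol for a reaction energy alone, both as sizes; in eight pairs out of ten the change is 1.3 kcal/mol or less; for the 429 pairs that can be ranked at B3LYP/def2-SVP, the ranking at B3LYP-D3(BJ)/def2-SVP is the same in 390, reversed in 1 and too close to call in 38; this pair was itself counted.

On a further pair from this class, take the difference as it stands at B3LYP/def2-SVP and use that value at B3LYP-D3(BJ)/def2-SVP: eight pairs out of ten stay within 1.3 kcal/mol; of the 429 ranked pairs the ranking survives in 390; the 0.7 kcal/mol of a difference compares with 8.4 kcal/mol for a reaction energy on its own: at least double; the counts compare one setting with the other and give no verdict on either level.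

For this pair the rule is off by 0.4 kcal/mol, a miss within the 1.3 kcal/mol that covers eight pairs in ten; the ranking is the same both times: the trifluoromethyl member lies lower at B3LYP/def2-SVP and at B3LYP-D3(BJ)/def2-SVP.

How often such an estimate holds was counted on some computed cases of the class; for further cases it may hold less often.

A basis as small as def2-SVP describes oxidised sulfur poorly. B3LYP-D3(BJ)/def2-SVP puts the reaction energies too low: on the same geometries ωB97M-V/def2-TZVP gives -54.7 kcal/mol for the ethyl member and -57.6 kcal/mol for the trifluoromethyl member.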